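`CC(=O)[C:5]#[N+:7][O-:4].CC/[CH:2]=[CH:9]/[N+](=O)[O-]`

The ring in which the bonds change has five atoms: C5, N7 and O4 from one molecule, C9 and C2 from the other. The three-atom unit belongs to `CC(=O)[C:5]#[N+:7][O-:4]`. In this molecule C5 is joined by a triple bond to N7, which carries a formal positive charge, and N7 is joined by a single bond to O4, which carries a formal negative charge. C5 has one further neighbour, the carbonyl carbon of an acetyl group, and this ketone carbonyl therefore stands directly on a reacting atom. The two-atom unit belongs to `CC/[CH:2]=[CH:9]/[N+](=O)[O-]`. Here C2 and C9 are the two ends of a carbon-carbon double bond, and each carries one hydrogen. C9 bears the nitro group through its nitrogen, C2 bears an ethyl group, and these two groups are drawn on opposite sides of the double bond.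

In the reaction, the new bond C5-C9 forms at one end of the three-atom unit and the new bond O4-C2 forms at the other, in the same step. C5-N7 drops to a double bond, and C9-C2 drops to a single bond. The product is the five-membered isoxazoline `CC[C@H:2]1[O:4][N:7]=[C:5](C(C)=O)[C@@H:9]1[N+](=O)[O-]`. In it, the acetyl group stays on C5, the ring carbon next to N7. The nitro group stays on C9, which lies between C5 and C2. The ethyl group stays on C2, the ring carbon bonded to O4. C2 and C9 are the two saturated ring carbons, each still with its hydrogen and each drawn with a defined configuration. The drawing of the product shows no formal charge on N7 or O4.

As drawn, this reaction is a 1,3-dipolar cycloaddition of a nitrile oxide to an alkene; a card of that class is counted over 37 such reactions that we have computed ourselves, each with a path that joins its two ends; all of them pair a nitrile oxide with an (E)-1,2-disubstituted alkene, come from parent structures in which the group on the nitrile oxide's carbon and the (E) group on the beta carbon of the nitroalkene are varied, and have 13 to 16 non-hydrogen atoms in all. At ωB97M-V/def2-TZVP//B3LYP-D3(BJ)/def2-SVP in the gas phase, all energies are electronic; a barrier counts from the separated molecules. The card's barriers have a median of 11.5 kcal/mol; eight of ten lie between 8.7 kcal/mol and 14.1 kcal/mol. With each member left out in turn, the median of the others misses its barrier by 1.8 kcal/mol on the mean and comes within two kcal/mol for 65% of them. Left out in its turn, this reaction is given 11.5 kcal/mol. Calculated, the barrier is 11.6 kcal/mol. Among the card's barriers this one lies inside the span that holds eight of ten. The estimate missed by 0.1 kcal/mol, too low; that is smaller than the card's mean error of 1.8 kcal/mol. At the saddle point, for C5-C9 eight of ten of the card's reactions have 2.10 Å to 2.23 Å, the card estimates 2.18 Å, and the calculation gives 2.23 Å; for O4-C2 eight of ten of the card's reactions have 2.22 Å to 2.42 Å, the card estimates 2.31 Å, and the calculation gives 2.23 Å. As judged by how far its bonds have changed, the saddle point is early.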